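`C1CCC([C:7]2=[CH:5][CH:6]=[CH:9][CH2:3][S:1]2)C1`

This case turns on a six-membered sulfur ring with one substituent. A cyclopentyl group sits on C7, the ring carbon bonded to S1, and C7 is also double-bonded to C5. The other neighbour of S1 is C3, a saturated methylene carbon, and C3 is joined to C9, which shares a ring double bond with C6.

The step as drawn is `C1CCC([C:7]2=[CH:5][CH:6]=[CH:9][CH2:3][S:1]2)C1>>C1CCC([C:7](=[S:1])/[CH:5]=[CH:6]\[CH:9]=[CH2:3])C1`. The step drawn here, read from left to right, is a six-electron ring opening of a 2H-thiopyran, in which the bond from sulfur to the saturated ring carbon breaks, to an open-chain thiocarbonyl compound with a cis middle double bond. In the drawing S1-C3 breaks. Reading the two structures, S1-C7 rises to a double bond and C5-C7 drops to a single bond; C6-C5 rises to a double bond, C9-C6 drops to a single bond and C3-C9 rises to a double bond. In the open chain C7 carries S1 and the cyclopentyl group, and C3 is a methylene end.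

The forecaster reasoned that the step would be concerted with no intermediate, and that the path should run in one stage through a single transition state. The forecaster reasoned that the weak carbon-sulfur single bond should be cheap to stretch. The forecaster argued that the new carbon-sulfur double bond would be a poor pi bond, and that the open product should lie above the ring in energy. An endothermic concerted step was expected to have a late transition state resembling the product. The forecaster concluded that the barrier should come from the weak bond weighed against the cost of forming the thiocarbonyl group.

Now to the path itself. Unless something else is named, an energy here is an electronic energy at B3LYP-D3(BJ)/def2-SVP in the gas phase and a barrier is counted from the minimum at the reactant end of the path. By bond order is meant the Wiberg bond order in the IAO basis, by charge the IAO charge. The bond to watch on the climb is S1-C3: the point at 26% of the stretch of the path in which the bonds change has an electronic energy at B3LYP-D3(BJ)/def2-SVP in the gas phase of 16.1 kcal/mol above the minimum at the reactant end of the path, with 2.17 Å for S1-C3 (bond order 0.82). Where does S1-C3 reach its midpoint? S1-C3 is half changed at 52% of the stretch of the path in which the bonds change. Where does the transition state lie? The transition state lies at 70% of that stretch. The blind forecast that the transition state would be late holds: judged by how far the bond change has come at the transition state, 74% (under 40% early, over 60% late), the transition state is late; the per cent of the stretch says where it lies on the way, which is another measure.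

How high is the saddle point? The calculation gives a barrier of 32.7 kcal/mol above the minimum at the reactant end of the path, in electronic energy at ωB97M-V/def2-TZVP//B3LYP-D3(BJ)/def2-SVP in the gas phase. Beside it stands a barrier of 25.4 kcal/mol above the minimum at the reactant end of the path, in electronic energy at B3LYP-D3(BJ)/def2-SVP in the gas phase. The blind forecast of 28.0 kcal/mol for the barrier in electronic energy above the minimum at the reactant end of the path at B3LYP-D3(BJ)/def2-SVP in the gas phase lies 2.6 kcal/mol over the calculated value. On the course of the bond changes, the blind forecast that the path would run in one stage holds: along the path the bonds change in one stage.

Returning to S1-C3, the point at 98% of the stretch of the path in which the bonds change has an electronic energy at B3LYP-D3(BJ)/def2-SVP in the gas phase of 23.8 kcal/mol above the minimum at the reactant end of the path, with 2.84 Å for S1-C3 (bond order 0.13). At 98% of that stretch the path is not yet at its end: the energy there lies 3.7 kcal/mol above the minimum at the product end of the path. The step as drawn carries a 20.1 kcal/mol reaction energy between the minima at the two ends of the path, in electronic energy at B3LYP-D3(BJ)/def2-SVP in the gas phase.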